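The forecaster saw the structures, the bonds that change, the level and the medium. It saw no number of the calculation. I start from the same place, with the step as drawn: `FC(F)(F)c1cccc(-c2cc[c:1]([N+:5]#[C-:8])cc2)c1>>FC(F)(F)c1cccc(-c2cc[c:1]([C:8]#[N:5])cc2)c1`.

I read the left side. Two six-membered rings make up the framework, joined by one bond. C1 is a ring carbon para to that bond. C1 carries N5, and N5 is triple-bonded to C8. N5 has a formal plus charge and C8 a formal minus charge. C8 has no other neighbour. On the second ring the trifluoromethyl group stands meta to the bond between the rings.

Now the right side. C1 carries C8, and N5 stands at the end of the chain. The nitrogen-carbon triple bond is drawn on both sides. Two bonds change: C1-N5 breaks and C1-C8 forms. I commit to that reading.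

The step drawn here, read from left to right, is a rearrangement of an isocyanide to a nitrile.

What has to be decided? How high the barrier is, how long the two changing bonds are at the transition state, and where that transition state lies along the path.

The forecaster pictured a unimolecular shift through a triangle of C1, N5 and C8. It reasoned that the aryl group should slide across the triple bond. It argued that the barrier should come from C1 having to partly detach from N5. It expected the three-centre arrangement to cost energy too. It expected the remote trifluoromethyl group to reach C1 only weakly. It thought the aryl ring should be slightly less able to donate toward C8, and it expected only a small effect on the barrier from that. It guessed one figure for the barrier from all this.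

The forecaster expected C1-N5 to be stretched well beyond its reactant length. It expected C1-C8 to be still long at the crossing point. The forecaster reasoned that C8 should be the more distant partner there, and it thought the forming bond should be a little longer than the breaking one. It concluded that the two bonds should be comparably advanced, and that the transition state should be central.

I turn to the calculation, and I need its ground rules for energies. What follows is free energy (harmonic, 1 atm) at ωB97M-V/def2-TZVP on geometries from B3LYP-D3(BJ)/def2-SVP in the gas phase wherever nothing else is named, with each barrier counted from the reactant at its lowest located minimum.

How high is the climb? The calculation gives a barrier of 35.6 kcal/mol in free energy (harmonic, 1 atm) above the reactant at its lowest located minimum at ωB97M-V/def2-TZVP//B3LYP-D3(BJ)/def2-SVP in the gas phase. The blind forecast of 38.0 kcal/mol for the barrier in free energy (harmonic, 1 atm) above the reactant at its lowest located minimum at ωB97M-V/def2-TZVP//B3LYP-D3(BJ)/def2-SVP in the gas phase lies 2.4 kcal/mol over the calculated value.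

Next I set the two sides against each other. That comparison yields a reaction energy of -19.3 kcal/mol in free energy (harmonic, 1 atm) between the separate, relaxed molecules of the two sides at ωB97M-V/def2-TZVP//B3LYP-D3(BJ)/def2-SVP in the gas phase.

What lies between the two ends? The path has a single stage.

I take the breaking bond now. The optimised geometry has C1-N5 measuring 1.38 Å at the reactant end of the path. Next comes C1-N5 measuring 1.78 Å at the transition state. The forecast of 1.85 Å for C1-N5 is 0.07 Å longer than the calculated value and counts as a hit.

Then the forming bond. The saddle-point structure from the calculation has C1-C8 measuring 1.63 Å. The forecast of 1.95 Å for C1-C8 is 0.32 Å longer than the calculated value. The guess that the forming bond would be a little longer than the breaking one does not hold: at the transition state C1-C8 is the shorter of the two. The path closes with C1-C8 measuring 1.43 Å at the product end of the path.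

How far have the bonds come, and where has the charge gone? I need the terms for that. By bond order is meant the Wiberg bond order in the IAO basis, by charge the IAO charge, at B3LYP-D3(BJ)/def2-SVP.

I set each atom beside itself. For C1 the pair is a charge of 0.09 e on C1 at the reactant end of the path and a charge of 0.09 e on C1 at the transition state. On N5 I read a charge of -0.10 e on N5 at the reactant end of the path, then a charge of -0.17 e on N5 at the transition state. C8 carries a charge of -0.07 e on C8 at the reactant end of the path, then a charge of -0.06 e on C8 at the transition state.

Now the bonds themselves. The computed structure has a C1-N5 bond order of 0.45 and a C1-C8 bond order of 0.69. C1-N5 has made 59% of its change in bond order. C1-C8 has made 62% of its change in bond order. The two forming and breaking bonds have made 61% of their change in bond order on average. Those bond orders come with a synchronicity of 0.97 at the transition state.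

The blind forecast that the transition state would be central does not hold: the transition state is late.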